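`C/[N:7]=[N+:4](\C)[N-:8]C(=O)C(F)(F)F.C[C:6](C)=[CH2:2]`

Two methyl groups sit on C6 of the alkene `C[C:6](C)=[CH2:2]`, while C2, the other end of its carbon-carbon double bond, is a methylene end bearing two hydrogens and no carbon substituent. In the azimine `C/[N:7]=[N+:4](\C)[N-:8]C(=O)C(F)(F)F` the three nitrogens form an open chain with N4 in the middle and N7 and N8 at its ends. N7 carries one methyl group and is doubly bonded to N4, which carries another methyl group and the formal positive charge. N8 carries the formal negative charge and a trifluoroacetyl group, whose carbonyl carbon is bound directly to N8 and bears the trifluoromethyl group. The reaction as drawn is `C/[N:7]=[N+:4](\C)[N-:8]C(=O)C(F)(F)F.C[C:6](C)=[CH2:2]>>C[N:7]1[N:4](C)[N:8](C(=O)C(F)(F)F)[CH2:2][C:6]1(C)C`. As drawn, from left to right, this step is a 1,3-dipolar cycloaddition of an azimine to an alkene. The two ends of the nitrogen chain are the atoms that bond to the alkene, and the labels fix the pairing: N7 bonds to the carbon with the two methyl groups, and N8 bonds to the methylene carbon. Two bonds form, N7-C6 and N8-C2. N7-N4 drops to a single bond, and C6-C2 drops to a single bond. The product `C[N:4]1[N:8](C(=O)C(F)(F)F)[CH2:2][C:6](C)(C)[N:7]1C` has a new five-membered ring of three nitrogens and two carbons. C6 now bears N7 as well as its two methyl groups and C2, N8 now bears C2 as well as the trifluoroacetyl group, and the formal charges on N4 and N8 are gone. In this class two molecules meet at the saddle point; its barriers here are measured from the separated molecules, at B3LYP-D3(BJ)/def2-SVP, on that level's own geometries and harmonic frequencies, each gas ideal at 1 atm, 298.15 K. Zero-point energy, thermal enthalpy and entropy all change on the way up; the first two changes, and minus the temperature times the third, make the electronic barrier a free energy of activation. In electronic energy the barrier is 6.4 kcal/mol, in free energy 22.2 kcal/mol: this step's correction comes to +15.8 kcal/mol. Taken alone the entropy term amounts to +14.9 kcal/mol; joining two freely moving molecules into one unit at the saddle point trades translation and rotation for vibration. 198 steps counted for the class: a median correction of +15.4 kcal/mol, four in five between +14.1 kcal/mol and +16.4 kcal/mol; this step's correction lies inside that range. With 15.4 kcal/mol added, the electronic barrier met the barrier in free energy within 1.3 kcal/mol in at least four of five counted steps; the same serves for a further step of the class. On this step the rule predicts 21.8 kcal/mol, the calculation finds 22.2 kcal/mol, 0.4 kcal/mol away, inside the margin.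

How often such an estimate holds was counted on some computed cases of the class; for further cases it may hold less often.

This step's electronic barrier is better taken from ωB97M-V/def2-TZVP, which on the same geometries gives 15.4 kcal/mol.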